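`c1c(cc([O:3][C@H:8]2[C@H:7]([O:11]C(=O)C)[C@H:9]([C@H:1]([O:2]C(C)=O)[C@@H:6]([CH2:5]OC(C)=O)[O:10]2)[O:4]C(=O)C)c(O)c1)-c1oc2c(c(=O)c1O)c(O)cc(c2)O`

The ring C6-C1-C9-C7-C8-O10 is the part that moves in this acetylated sugar: `c1c(cc([O:3][C@H:8]2[C@H:7]([O:11]C(=O)C)[C@H:9]([C@H:1]([O:2]C(C)=O)[C@@H:6]([CH2:5]OC(C)=O)[O:10]2)[O:4]C(=O)C)c(O)c1)-c1oc2c(c(=O)c1O)c(O)cc(c2)O`. Every ring carbon bears a substituent. C6 carries the methylene carbon C5, which ends in an acetate ester, while C1, C9 and C7 each hold an acetate group through O2, O4 and O11. C8 sits beside the ring oxygen O10 and holds O3, which links the sugar to a phenol ring; that ring also carries a chromenone unit with hydroxyl groups of its own. The step is a tetrahydropyran ring passing out of its chair. The ring atoms fold relative to one another while the acetate groups and the large aryl group ride along on their carbons. Behind energies and structures stands OrbMol v2, which is a neural network potential. Do the substituents on the ring stand axial or equatorial at the start? C5 on C6 is equatorial, O2 on C1 is equatorial, O4 on C9 is equatorial, O11 on C7 is equatorial and O3 on C8 is equatorial in the starting chair. Which form does the ring reach, and how deep is its pucker along the way? From the chair the ring passes to a twist-boat. In the chair the total pucker of the ring is 0.55 Å, at the saddle point 0.51 Å, in the twist-boat 0.71 Å. What does the passage cost in each direction? Gas-phase electronic energy is meant, counted from the starting form. The ring makes a climb of 7.9 kcal/mol to the saddle point. One initial conformer underlies the barrier. The step ends 3.5 kcal/mol above its start, leaving a return barrier of 4.4 kcal/mol. The potential approximates ωB97M-V with def2-TZVPD. Throughout the motion every bond stays as drawn, and the start and end share one connectivity. Other ways out of this chair, and the other chair, were not computed.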